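`N#CC[C:4](CC#N)=[S+:3][O-:2].FC(F)(F)C[C:1]#[CH:9]`

C4 of `N#CC[C:4](CC#N)=[S+:3][O-:2]` carries two cyanomethyl groups and a double bond to S3, and S3 carries O2. In `FC(F)(F)C[C:1]#[CH:9]` the terminal carbon C9 bears one hydrogen, while C1 bears the trifluoroethyl group. The product is drawn as `N#CC[C:4]1(CC#N)[S:3][O:2][CH:9]=[C:1]1CC(F)(F)F`. As drawn, from left to right, this step is a 1,3-dipolar cycloaddition of a sulfine (a thiocarbonyl oxide) to an alkyne.

Which bonds must change? C4-C1 forms and O2-C9 forms, and a ring of five atoms closes. C4-S3 drops to a single bond, and C1-C9 is drawn as a triple bond on the left and a double bond on the right.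

How high should the climb be? The forecaster reasoned that the two cyanomethyl groups would make C4 the electrophilic end. It expected the trifluoroethyl group to drain density from the alkyne and dampen its pull toward C4. The forecaster reasoned that the new bond between two substituted atoms would pay a price. It argued that an alkyne would be a less willing partner than an alkene. The forecaster concluded that the barrier would lie above that of a well-matched pairing of dipole and alkene.

And the overall energy? The forecaster reasoned that two strong new bonds would replace a carbon-sulfur pi bond and an alkyne pi bond. It expected a clearly downhill step. The forecaster expected less energy released than in an all-carbon ring closure because the charge-separated bond of the sulfine would be fairly strong.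

What has to be fixed before a figure can mean anything? Barriers are counted from the separated molecules; unless something else is named they are given in electronic energy, in the gas phase, at ωB97M-V/def2-TZVP//B3LYP-D3(BJ)/def2-SVP. For this step the calculation finds a barrier of 23.0 kcal/mol in electronic energy above the separated molecules at ωB97M-V/def2-TZVP//B3LYP-D3(BJ)/def2-SVP in the gas phase. The blind forecast of 24.0 kcal/mol for the barrier in electronic energy above the separated molecules at ωB97M-V/def2-TZVP//B3LYP-D3(BJ)/def2-SVP in the gas phase came out 1.0 kcal/mol too high, which counts as a hit.

Is that bare figure the one to quote? The first correction brings a barrier of 23.8 kcal/mol in electronic energy with zero-point energy above the separated molecules at ωB97M-V/def2-TZVP//B3LYP-D3(BJ)/def2-SVP in the gas phase. Next in line stands a barrier of 23.4 kcal/mol in enthalpy above the separated molecules at ωB97M-V/def2-TZVP//B3LYP-D3(BJ)/def2-SVP in the gas phase. The step to the harmonic treatment brings a barrier of 37.1 kcal/mol in free energy (harmonic, 1 atm) above the separated molecules at ωB97M-V/def2-TZVP//B3LYP-D3(BJ)/def2-SVP in the gas phase. Changing the standard state brings a barrier of 35.2 kcal/mol in free energy (harmonic, 1 M) above the separated molecules at ωB97M-V/def2-TZVP//B3LYP-D3(BJ)/def2-SVP in the gas phase.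

The treatment of low modes after Grimme gives each vibration an entropy between that of a harmonic oscillator and that of a free rotor, closer to the rotor the softer the vibration, while zero-point energy and enthalpy stay harmonic. That treatment yields a barrier of 38.1 kcal/mol in free energy (low modes after Grimme, 1 atm) above the separated molecules at ωB97M-V/def2-TZVP//B3LYP-D3(BJ)/def2-SVP in the gas phase. Its companion on the other standard state is a barrier of 36.2 kcal/mol in free energy (low modes after Grimme, 1 M) above the separated molecules at ωB97M-V/def2-TZVP//B3LYP-D3(BJ)/def2-SVP in the gas phase.

How much rests on the method? With the saddle point and the minima on both sides kept as optimised at B3LYP-D3(BJ)/def2-SVP, the barrier in electronic energy above the separated molecules in the gas phase comes to 12.4 kcal/mol at B3LYP-D3(BJ)/def2-SVP, 20.0 kcal/mol at ωB97X-D/6-311+G(d,p), 17.6 kcal/mol at ωB97X-D/def2-SVP and 23.0 kcal/mol at ωB97M-V/def2-TZVP. What separates these from the geometry's own level? Set against B3LYP-D3(BJ)/def2-SVP, ωB97X-D/def2-SVP//B3LYP-D3(BJ)/def2-SVP raises the barrier, counted from the separated molecules, by 5.2 kcal/mol, both in electronic energy in the gas phase. Set against B3LYP-D3(BJ)/def2-SVP, ωB97X-D/6-311+G(d,p)//B3LYP-D3(BJ)/def2-SVP raises the barrier, counted from the separated molecules, by 7.6 kcal/mol, both in electronic energy in the gas phase.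

Where does the step lead? The path ends with a -47.3 kcal/mol reaction energy in electronic energy between the minima at the two ends of the path at ωB97M-V/def2-TZVP//B3LYP-D3(BJ)/def2-SVP in the gas phase. The geometry's own level has a -57.2 kcal/mol reaction energy in electronic energy between the minima at the two ends of the path at B3LYP-D3(BJ)/def2-SVP in the gas phase. The calculation also has a -53.5 kcal/mol reaction energy in electronic energy between the separate, relaxed molecules of the two sides at ωB97M-V/def2-TZVP//B3LYP-D3(BJ)/def2-SVP in the gas phase. The blind forecast of -33.0 kcal/mol for the reaction energy in electronic energy between the separate, relaxed molecules of the two sides at ωB97M-V/def2-TZVP//B3LYP-D3(BJ)/def2-SVP in the gas phase came out 20.5 kcal/mol too high.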